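In the step `O=c1o[cH:2][c:1](-c2ccccc2)[cH:3][cH:4]1.[CH:5]#[CH:7]>>O=C1O[C@H:2]2[C:1](c3ccccc3)=[CH:3][C@@H:4]1[CH:5]=[CH:7]2`, which bonds have to be made and broken, and what does each side hold?

The step drawn here, read from left to right, is a Diels-Alder reaction of a 2-pyrone with an alkyne.

C4-C5 and C2-C7 are the two new bonds. As drawn, no bond breaks. C5-C7, a triple bond in the alkyne, is a double bond on the product side. C1-C2 and C4-C3, drawn double in the pyrone, each drop to a single bond, and C3-C1, drawn single there, rises to a double bond.

The left side holds two molecules. The pyrone is a six-membered ring with a carbonyl group next to the ring oxygen. From the ring oxygen the ring runs through C2, C1, C3 and C4 to the carbonyl carbon. A phenyl group stands on C1, and C2, C3 and C4 carry one hydrogen each. The partner is acetylene, whose atoms C5 and C7 also carry one hydrogen each.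

The right side holds one molecule, a bridged bicycle with C2 and C4 as its bridgeheads. Three bridges of two atoms each join them: C1 and C3, with the phenyl group on C1; C7 and C5; and the ring oxygen with the carbonyl carbon, a lactone link. The new bond C2-C7 ends at the carbon that bears the ring oxygen, and the new bond C4-C5 at the carbon that bears the carbonyl carbon. Both bridgeheads are drawn as stereocentres.

One set of geometries, optimised at B3LYP-D3(BJ)/def2-SVP, serves both levels; by reaction energy is meant the difference between the separate, relaxed molecules of the two sides; all energies are electronic energies in the gas phase. This step's reaction energy reads -40.3 kcal/mol at B3LYP-D3(BJ)/def2-SVP and -41.7 kcal/mol at ωB97M-V/def2-TZVP: the reaction energy shifts by -1.4 kcal/mol. In this class, with 389 steps counted, the median shift is -2.1 kcal/mol and eight of ten fall between -3.2 kcal/mol and -1.2 kcal/mol; this step is among those counted and lies inside that span. For a further step of this class, the reaction energy at ωB97M-V/def2-TZVP is estimated as the one at B3LYP-D3(BJ)/def2-SVP less 2.1 kcal/mol, usually to within 1.1 kcal/mol (how far that span reaches from its median); what the margin covers is the shift's spread among the counted steps, not the error of either level. Worked on this step, -40.3 kcal/mol less 2.1 kcal/mol makes -42.4 kcal/mol, where ωB97M-V/def2-TZVP gives -41.7 kcal/mol; the difference, 0.7 kcal/mol, is inside the margin.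

How often such an estimate holds was counted on some computed cases of the class; for further cases it may hold less often.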